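Student: When someone quotes "the barrier" for this ring closure, which number do they mean?

Tutor: Start from the structures and the groups on the reacting atoms: `CC(C)[N+:3](=[CH2:9])[C-:6](C#N)[C:1](C(F)F)=[O:8]>>CC(C)[N:3]1[CH2:9][O:8][C:1](C(F)F)=[C:6]1C#N`. N3 carries an isopropyl group and a formal plus charge, and it is doubly bonded to the methylene carbon C9. C6 carries a formal minus charge and a cyano group, and it links N3 to C1. C1 is a carbonyl carbon with a difluoromethyl group, and its oxygen is O8. As drawn, from left to right, this step is a ring closure of an acyl azomethine ylide to a 4-oxazoline. In the drawing, C9-O8 is the new bond. C1-O8 drops to a single bond, N3-C9 drops to a single bond, and C6-C1 rises to a double bond. The product is a five-membered ring with one nitrogen and one oxygen in it.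

So there is one saddle point between these two structures, and three questions to put to it. How high does it stand above the reactant? Does that height stay put when the kind of energy changes? And what happens when the level of theory changes?

Take the height first. What follows is electronic energy at ωB97M-V/def2-TZVP on geometries from B3LYP-D3(BJ)/def2-SVP in the gas phase, with each barrier counted from the reactant at its lowest located minimum, wherever nothing else is named. The ring closure has a barrier that comes to 7.7 kcal/mol in electronic energy above the reactant at its lowest located minimum at ωB97M-V/def2-TZVP//B3LYP-D3(BJ)/def2-SVP in the gas phase.

Now keep the same saddle point and go from one kind of energy to the next. Adding the vibrations at their zero point, the closure has a barrier that comes to 7.6 kcal/mol in electronic energy with zero-point energy above the reactant at its lowest located minimum at ωB97M-V/def2-TZVP//B3LYP-D3(BJ)/def2-SVP in the gas phase. Passing to thermal terms, the same step has a barrier that comes to 7.2 kcal/mol in enthalpy above the reactant at its lowest located minimum at ωB97M-V/def2-TZVP//B3LYP-D3(BJ)/def2-SVP in the gas phase. For the free energy, the calculation arrives at a barrier that comes to 7.8 kcal/mol in free energy (harmonic, 1 atm) above the reactant at its lowest located minimum at ωB97M-V/def2-TZVP//B3LYP-D3(BJ)/def2-SVP in the gas phase. Treating the low modes in a second way, the step has a barrier that comes to 7.9 kcal/mol in free energy (low modes after Grimme, 1 atm) above the reactant at its lowest located minimum at ωB97M-V/def2-TZVP//B3LYP-D3(BJ)/def2-SVP in the gas phase.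

One choice remains for a free energy. The standard state of a free energy for a dissolved species is the reference concentration at which that species is taken to stand, namely unit molarity. On that reference, the closure has a barrier that comes to 7.8 kcal/mol in free energy (harmonic, 1 M) above the reactant at its lowest located minimum at ωB97M-V/def2-TZVP//B3LYP-D3(BJ)/def2-SVP in the gas phase. The second treatment of the low modes then gives a barrier that comes to 7.9 kcal/mol in free energy (low modes after Grimme, 1 M) above the reactant at its lowest located minimum at ωB97M-V/def2-TZVP//B3LYP-D3(BJ)/def2-SVP in the gas phase.

Next, hold the geometries fixed, return to the bare electronic energy, and vary the level of theory. The barrier in electronic energy above the reactant at its lowest located minimum in the gas phase, always with the saddle point and the minima on both sides as optimised at B3LYP-D3(BJ)/def2-SVP, comes to 9.2 kcal/mol at B3LYP-D3(BJ)/def2-SVP, 9.0 kcal/mol at B3LYP/6-31G(d), 8.3 kcal/mol at B3LYP-D3(BJ)/6-31G(d), 10.5 kcal/mol at M06-2X/def2-TZVP and 7.7 kcal/mol at ωB97M-V/def2-TZVP.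

Each of these can also be set beside the level that made the geometries. Start with the level that carries no dispersion term: set against B3LYP-D3(BJ)/def2-SVP, B3LYP/6-31G(d)//B3LYP-D3(BJ)/def2-SVP moves the barrier, counted from the reactant at its lowest located minimum, by 0.2 kcal/mol: the two values count as about the same; both barriers are in electronic energy in the gas phase. With the dispersion term back in place, set against B3LYP-D3(BJ)/def2-SVP, B3LYP-D3(BJ)/6-31G(d)//B3LYP-D3(BJ)/def2-SVP moves the barrier, counted from the reactant at its lowest located minimum, by 0.9 kcal/mol: the two values count as about the same; both barriers are in electronic energy in the gas phase. Finally, set against B3LYP-D3(BJ)/def2-SVP, M06-2X/def2-TZVP//B3LYP-D3(BJ)/def2-SVP raises the barrier, counted from the reactant at its lowest located minimum, by 1.3 kcal/mol; both barriers are in electronic energy in the gas phase.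

Where does the step lead? The closure has a reaction energy of -8.1 kcal/mol in electronic energy between the minima at the two ends of the path at ωB97M-V/def2-TZVP//B3LYP-D3(BJ)/def2-SVP in the gas phase. The step has a reaction energy of -2.0 kcal/mol in electronic energy between the minima at the two ends of the path at B3LYP-D3(BJ)/def2-SVP in the gas phase.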